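On seeing `C=[CH2:6].O=[N:4][O:8]O>>C=[CH:6][N:4]=O.O[OH:8]`, the forecaster thought of a single exchange on a ring of four atoms. Partner A is `C=[CH2:6]`, which bears H6 and C6, and partner B is `O=[N:4][O:8]O`, which bears N4 and O8. The drawn structures settle this much: C6-N4 and H6-O8 form, while C6-H6 and O8-N4 break. What should such an exchange cost? The forecaster reasoned that H6 would cross from C6 to O8 almost sideways, with poor overlap in the ring. It reasoned that the C6-H6 bond would be strong and that the alkene would give a departing hydrogen no radical stabilisation. The forecaster judged that the O8-N4 bond would be moderately weak, but it expected only partial relief from that, since the oxygen-oxygen bond would stay out of the exchange. It also expected some payback from the new H6-O8 bond and from the conjugated product. The forecaster concluded that weighing these costs against that payback should yield a figure for the barrier. And the shape? The forecaster pictured H6 lodged between C6 and O8, and it pictured the O8-N4 bond stretched well beyond its normal length. It expected the bond changes to be balanced, and it expected them to place the transition state centrally.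

Each of those claims needs checking. Does anything lie between the two sides? The path has a single stage, with a single imaginary frequency of 1362i cm-1. What moves in that mode? H6-O8 makes up 51% of the stretching of the four forming and breaking bonds in the imaginary mode, and C6-H6 makes up 48% of the stretching of the four forming and breaking bonds in the imaginary mode. The two bonds to N4 have their own entries: C6-N4 makes up 0% of the stretching of the four forming and breaking bonds in the imaginary mode, and O8-N4 makes up 0% of the stretching of the four forming and breaking bonds in the imaginary mode.

Next comes the price of the climb, and a price needs a convention. What follows is electronic energy at ωB97M-V/def2-TZVP on geometries from B3LYP-D3(BJ)/def2-SVP in the gas phase wherever nothing else is named, with each barrier counted from the separated molecules. A second figure belongs beside the main one, and the calculation supplies a barrier of 41.5 kcal/mol in electronic energy above the separated molecules at B3LYP-D3(BJ)/def2-SVP in the gas phase. The figure under the stated convention is a barrier of 53.3 kcal/mol in electronic energy above the separated molecules at ωB97M-V/def2-TZVP//B3LYP-D3(BJ)/def2-SVP in the gas phase. The blind forecast of 49.0 kcal/mol for the barrier in electronic energy above the separated molecules at ωB97M-V/def2-TZVP//B3LYP-D3(BJ)/def2-SVP in the gas phase was 4.3 kcal/mol too low. What is left once the climb is over? The balance between the two sides comes out as a reaction energy in electronic energy between the separate, relaxed molecules of the two sides at ωB97M-V/def2-TZVP//B3LYP-D3(BJ)/def2-SVP in the gas phase that comes to -1.2 kcal/mol.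

Who pays for the climb? Each partner must be deformed, and the calculation prices that separately. The electronic distortion energy of partner A at B3LYP-D3(BJ)/def2-SVP in the gas phase, 20.6 kcal/mol, is smaller than that of partner B, 22.8 kcal/mol. Between the deformed pair the calculation finds an electronic interaction energy of -1.8 kcal/mol between the two distorted partners at the transition state at B3LYP-D3(BJ)/def2-SVP in the gas phase. Which way round do the frontier orbitals pair up? The gap from the HOMO of partner B to the LUMO of partner A at B3LYP-D3(BJ)/def2-SVP, 8.7 eV, is larger than the gap from the HOMO of partner A to the LUMO of partner B at B3LYP-D3(BJ)/def2-SVP, 4.6 eV.

Geometry is the next test, one bond at a time. Where does the hydrogen stand? The optimised structure has H6-O8 measuring 1.30 Å at the transition state, beside H6-O8 measuring 0.97 Å at the product end of the path. The blind forecast of 1.25 Å for H6-O8 at the transition state was 0.05 Å too short, which counts as a hit. And the bond that N4 gives up? The calculation has O8-N4 measuring 1.38 Å at the reactant end of the path and O8-N4 measuring 2.14 Å at the transition state. The forecast of 1.75 Å for O8-N4 was 0.39 Å too short. The remaining pair deserves the same check. The bond that H6 leaves shows C6-H6 measuring 1.09 Å at the reactant end of the path and C6-H6 measuring 1.31 Å at the transition state. The new bond to N4 shows C6-N4 measuring 2.06 Å and C6-N4 measuring 1.43 Å at the product end of the path.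

Lengths alone leave open how much of each bond has changed, so a second measure is needed. The bond orders are of Wiberg's kind, in the IAO basis and the charges are IAO charges, at B3LYP-D3(BJ)/def2-SVP. Does charge travel between the partners? Partner A has given up 0.19 e of charge at the transition state, and partner B has taken up 0.19 e of charge at the transition state. The atom that takes H6 carries -0.04 e on O8 at the reactant end of the path and -0.33 e on O8 at the transition state. H6 itself carries 0.14 e on H6 at the reactant end of the path and 0.27 e on H6 at the transition state.

How far has each bond come? The bond order of C6-H6 at the transition state, 0.47, is larger than that of O8-N4, 0.34, and the bond order of H6-O8 at the transition state, 0.35, is smaller than that of C6-N4, 0.41. O8-N4 stands at 70% of its change in bond order at the transition state, and C6-H6 stands at 50% of its change in bond order. H6-O8 stands at 41% of its change in bond order, and C6-N4 stands at 37% of its change in bond order. Along the path O8-N4 changes before H6-O8, and along the path C6-H6 and H6-O8 change together. The four forming and breaking bonds have made 50% of their change in bond order on average at the transition state. The blind forecast that the transition state would be central holds: this is a central transition state.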